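Notes on this step, for future me. The forecaster could see the structures, the bonds that change, the level, the medium and the question; it could see no number of the calculation. Start where it started, with the drawing: `CO[C:6]1=[C:1](OC)[C@@H:2](C(C)C)[C:3]1=O>>CO[C:6](/[C:1](OC)=[CH:2]\C(C)C)=[C:3]=O`.

On the left there is a four-membered ring made of C6, C1, C2 and C3. C3 is the carbonyl carbon, with its oxygen outside the ring. C6 and C1 are joined by the ring double bond, and each of them carries a methoxy group. C2 is the one saturated ring carbon: it carries a hydrogen and an isopropyl group, and it is a stereocentre. On the right the ring is gone. C3 is now the central carbon of a ketene unit, doubly bonded to C6 on one side and to its oxygen on the other. C1 has a double bond to C2, and the isopropyl group stands on that alkene end.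

Four bonds change. C3-C2 breaks. C3-C6 rises to a double bond and C1-C2 rises to a double bond, while C6-C1 drops to a single bond.

The step drawn here, read from left to right, is an electrocyclic ring opening of a cyclobutenone to a vinylketene.

From these structures the forecaster reasoned that the two methoxy groups should help. It reasoned, mistakenly, that the methoxy group on C6 would stabilise the ketene fragment as it develops, at the transition state and in the product (an alkoxy group on that carbon in fact destabilises a ketene). It expected the methoxy group on C1 to delocalize the developing pi system. The forecaster concluded that both donors would bring the barrier down from that of the bare cyclobutenone. The forecaster judged that the reaction would be close to balanced in free energy, and it concluded that the transition state would be central. The forecaster pictured C3-C2 stretched at that point, with the ring partly twisted and the carbonyl beginning to bend toward linearity.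

Now the calculation. The path runs in one stage, and the saddle point shows a single imaginary frequency of 329i cm-1.

The breaking bond is the place to begin. The path opens with a C3-C2 distance of 1.57 Å at the reactant end of the path and arrives at a C3-C2 distance of 2.28 Å at the transition state. The forecast of 2.12 Å for C3-C2 came out 0.16 Å too short.

A convention to keep straight: by bond order is meant the Wiberg bond order in the IAO basis, by charge the IAO charge, at B3LYP-D3(BJ)/def2-SVP. Charges on the ends of the breaking bond: C3 with a charge of 0.33 e at the reactant end of the path, then C3 with a charge of 0.34 e at the transition state. Its partner atom: C2 with a charge of -0.15 e at the reactant end of the path, then C2 with a charge of -0.22 e at the transition state.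

Next, the bonds at the saddle point. The transition state has a C3-C2 bond order of 0.32 and a C3-C6 bond order of 1.38. The remaining pair comes in at a C1-C2 bond order of 1.35 and a C6-C1 bond order of 1.20. C3-C2 has made 68% of its change in bond order. The blind forecast that the transition state would be central does not hold: the transition state is late.

Energies now. What follows is free energy (harmonic, 1 M) at ωB97M-V/def2-TZVP on geometries from B3LYP-D3(BJ)/def2-SVP in the gas phase wherever nothing else is named, with each barrier counted from the reactant at its lowest located minimum. The step as a whole carries a reaction energy of 16.6 kcal/mol in free energy (harmonic, 1 M) between the separate, relaxed molecules of the two sides at ωB97M-V/def2-TZVP//B3LYP-D3(BJ)/def2-SVP in the gas phase. At this level the step lies further uphill than the near balance that the forecaster expected.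

Two checks on the surroundings come next. Going from the gas phase to a conductor-like polarizable continuum model of toluene at B3LYP-D3(BJ)/def2-SVP, in electronic energy, moves the barrier, counted from the reactant at its lowest located minimum, by 0.6 kcal/mol, which counts as about the same. Going from the gas phase to a conductor-like polarizable continuum model of acetonitrile at B3LYP-D3(BJ)/def2-SVP, in electronic energy, raises the barrier, counted from the reactant at its lowest located minimum, by 1.1 kcal/mol.

For the height of the climb, keeping the structures of the saddle point and of the minima on both sides as B3LYP-D3(BJ)/def2-SVP gave them, the barrier in free energy (harmonic, 1 M) above the reactant at its lowest located minimum in the gas phase is 30.2 kcal/mol at B3LYP-D3(BJ)/def2-SVP, 33.2 kcal/mol at M06-2X/6-311+G(d,p), 34.2 kcal/mol at M06-2X/6-31G(d), 34.5 kcal/mol at ωB97X-D/def2-TZVP and 33.3 kcal/mol at ωB97M-V/def2-TZVP. The blind forecast of 25.5 kcal/mol for the barrier in free energy (harmonic, 1 M) above the reactant at its lowest located minimum at ωB97M-V/def2-TZVP//B3LYP-D3(BJ)/def2-SVP in the gas phase came out 7.8 kcal/mol too low.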